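Exam question: trace the step below along its path, and give the place of its transition state, its barrier and its reaction energy.

At the reactant end of the path all bonds stand as drawn on the left of this reaction: `C[B:9](C)[CH2:2][C:1](c1ccccc1F)=[O:3]>>C[B:9](C)[O:3][C:1](c1ccccc1F)=[CH2:2]`. On the left, B9 carries two methyl groups and is bonded to C2, a methylene carbon. C2 is bonded to the carbonyl carbon C1, and C1 holds O3 by a double bond. C1 also bears a six-membered benzene ring with a fluorine atom on the ring carbon next to the point of attachment. B9 and O3 are linked through C2 and C1 alone.

The step drawn here, read from left to right, is a 1,3-shift of boron from carbon to oxygen in an alpha-boryl ketone.

Reading the two sides against each other gives the bond changes. B9-O3 forms and B9-C2 breaks. C2-C1 rises to a double bond, and C1-O3 drops to a single bond. The two methyl groups stay on B9, and the fluorinated ring stays on C1. On the right, O3 stands between C1 and B9, and C2 is a methylene end on a carbon-carbon double bond.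

Two conventions apply from here on. Throughout, energies are given in electronic energy at B3LYP-D3(BJ)/def2-SVP in the gas phase, unless something else is named, and a barrier is counted from the minimum at the reactant end of the path. Likewise, bond orders are Wiberg bond orders in the IAO basis and charges are IAO charges. The path runs in one stage. The open matter is how the energy and the bonds at boron run between the two ends.

The atoms to look at on the climb are B9, O3 and C2. What lengths and bond orders do B9-O3 and B9-C2 show there? 26% into the stretch of the path in which the bonds change, the electronic energy at B3LYP-D3(BJ)/def2-SVP in the gas phase stands at 5.1 kcal/mol above the minimum at the reactant end of the path; B9-O3 is 1.85 Å long (bond order 0.43), B9-C2 is 1.66 Å long (0.85).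

Where on the way does the saddle point stand? The transition state comes at 43% of the stretch of the path in which the bonds change. How far have the bond changes come there? Judged by how far the bond changes have come at the transition state, 51% on average (under 40% early, over 60% late), the transition state is central; the per cent of the stretch says where it lies on the way, which is another measure. How high is this transition state? The climb comes out as a barrier in electronic energy above the minimum at the reactant end of the path at B3LYP-D3(BJ)/def2-SVP in the gas phase that comes to 8.3 kcal/mol. Right beside it stands a barrier in electronic energy above the minimum at the reactant end of the path at ωB97M-V/def2-TZVP//B3LYP-D3(BJ)/def2-SVP in the gas phase that comes to 7.1 kcal/mol.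

On the descent, the two bonds at B9 are again the ones to read. What lengths and bond orders do B9-O3 and B9-C2 reach there? 99% into the stretch of the path in which the bonds change, the electronic energy at B3LYP-D3(BJ)/def2-SVP in the gas phase stands at 11.2 kcal/mol below the minimum at the reactant end of the path; B9-O3 is 1.39 Å long (bond order 1.09), B9-C2 is 2.83 Å long (0.03). At 99% of that stretch the path is not yet at its end: the energy there lies 7.2 kcal/mol above the minimum at the product end of the path. The step has a reaction energy of -18.4 kcal/mol in electronic energy between the minima at the two ends of the path at B3LYP-D3(BJ)/def2-SVP in the gas phase.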